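The structures of `CC[N-:8]/[N+:1](C)=[N:3]/C.CC(=O)[C:9]#[CH:6]>>CC[N:8]1[N:1](C)[N:3](C)[CH:6]=[C:9]1C(C)=O` show an ethyl group on N8, which bears the formal negative charge, and a methyl group on N1, which bears the formal positive charge. A further methyl group sits on N3, which is double-bonded to N1. At the other molecule's triple bond, an acetyl group stands on C9 and a hydrogen on C6. The step drawn here, read from left to right, is a 1,3-dipolar cycloaddition of an azimine to an alkyne. Two bonds form, N3-C6 and N8-C9. The product `CC[N:8]1[C:9](C(C)=O)=[CH:6][N:3](C)[N:1]1C` has a five-membered ring of three nitrogens and two carbons, with a double bond between C6 and C9 and the ketone still on C9.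

The forecaster reasoned that the azimine has a high-lying filled orbital and that the alkyne has a low-lying empty orbital because of the ketone. The forecaster expected the linear alkyne to pay a cost for bending. It reasoned that the push-pull pairing should keep the activation energy down. The forecaster argued that two strong nitrogen-carbon sigma bonds replace one carbon-carbon pi bond and the weak nitrogen-nitrogen pi component of a charge-separated dipole. It reasoned that azimines are high-energy species. The new ring should cost some repulsion from three adjacent nitrogen lone pairs. The forecaster judged the step exothermic on balance.

For the numbers, what follows is electronic energy at ωB97M-V/def2-TZVP on geometries from B3LYP-D3(BJ)/def2-SVP in the gas phase wherever nothing else is named, with each barrier counted from the separated molecules. The calculation gives a 12.8 kcal/mol barrier in electronic energy above the separated molecules at ωB97M-V/def2-TZVP//B3LYP-D3(BJ)/def2-SVP in the gas phase. The blind forecast of 12.0 kcal/mol for the barrier in electronic energy above the separated molecules at ωB97M-V/def2-TZVP//B3LYP-D3(BJ)/def2-SVP in the gas phase came out 0.8 kcal/mol too low, which counts as a hit.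

The two molecules also meet in a complex ahead of the saddle point, and that minimum offers a second starting point for the count. From there the climb comes out as a 19.0 kcal/mol barrier in electronic energy above the complex of the two partners at ωB97M-V/def2-TZVP//B3LYP-D3(BJ)/def2-SVP in the gas phase. Counted from the complex of the two partners the barrier in electronic energy at B3LYP-D3(BJ)/def2-SVP in the gas phase is 9.0 kcal/mol higher than counted from the separated molecules. The depth of the complex is no sharp number here: in a double-zeta basis close partners borrow each other's basis functions, and that lowers both the complex and the transition state by a few kcal/mol against the separated molecules. A second choice lies in the method applied to fixed structures.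

On the geometries optimised at B3LYP-D3(BJ)/def2-SVP, the saddle point's and those of the minima on both sides, the barrier in electronic energy above the separated molecules in the gas phase comes to 5.9 kcal/mol at B3LYP-D3(BJ)/def2-SVP, 4.3 kcal/mol at PBE0-D3(BJ)/def2-SVP, 8.2 kcal/mol at PBE0-D3(BJ)/def2-TZVP, 8.7 kcal/mol at ωB97X-D/def2-SVP and 12.8 kcal/mol at ωB97M-V/def2-TZVP. Expressed as shifts, going from B3LYP-D3(BJ)/def2-SVP to PBE0-D3(BJ)/def2-SVP//B3LYP-D3(BJ)/def2-SVP, in electronic energy in the gas phase, lowers the barrier, counted from the separated molecules, by 1.6 kcal/mol, and going from B3LYP-D3(BJ)/def2-SVP to PBE0-D3(BJ)/def2-TZVP//B3LYP-D3(BJ)/def2-SVP, in electronic energy in the gas phase, raises the barrier, counted from the separated molecules, by 2.3 kcal/mol. The remaining functional gives a shift of its own: going from B3LYP-D3(BJ)/def2-SVP to ωB97X-D/def2-SVP//B3LYP-D3(BJ)/def2-SVP, in electronic energy in the gas phase, raises the barrier, counted from the separated molecules, by 2.8 kcal/mol.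

Last comes the surrounding medium. Going from the gas phase to a conductor-like polarizable continuum model of acetonitrile at B3LYP-D3(BJ)/def2-SVP, in electronic energy, moves the barrier, counted from the separated molecules, by 0.2 kcal/mol, which counts as about the same, and going from the gas phase to the SMD (solvation model based on density) continuum model of acetonitrile at B3LYP-D3(BJ)/def2-SVP, in electronic energy, moves the barrier, counted from the separated molecules, by 0.3 kcal/mol, which counts as about the same. In the second solvent, going from the gas phase to a conductor-like polarizable continuum model of toluene at B3LYP-D3(BJ)/def2-SVP, in electronic energy, moves the barrier, counted from the separated molecules, by 0.2 kcal/mol, which counts as about the same, and going from the gas phase to the SMD (solvation model based on density) continuum model of toluene at B3LYP-D3(BJ)/def2-SVP, in electronic energy, moves the barrier, counted from the separated molecules, by 0.5 kcal/mol, which counts as about the same.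

The path ends with a reaction energy of -53.4 kcal/mol in electronic energy between the minima at the two ends of the path at ωB97M-V/def2-TZVP//B3LYP-D3(BJ)/def2-SVP in the gas phase. The same path shows a reaction energy of -53.0 kcal/mol in electronic energy between the minima at the two ends of the path at B3LYP-D3(BJ)/def2-SVP in the gas phase. The calculation gives a reaction energy of -60.1 kcal/mol in electronic energy between the separate, relaxed molecules of the two sides at ωB97M-V/def2-TZVP//B3LYP-D3(BJ)/def2-SVP in the gas phase. The blind forecast of -50.0 kcal/mol for the reaction energy in electronic energy between the separate, relaxed molecules of the two sides at ωB97M-V/def2-TZVP//B3LYP-D3(BJ)/def2-SVP in the gas phase came out 10.1 kcal/mol too high.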